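`Br[C+]([CH:7]=[CH2:1])[CH:3]=[CH2:2]>>BrC1=[CH:3][CH2:2][CH2:1][CH+:7]1`

`CC(C)(C)[C+]([CH:7]=[CH2:1])[CH:3]=[CH2:2]>>CC(C)(C)C1=[CH:3][CH2:2][CH2:1][CH+:7]1`

The pair shown is made of two reactions of a single class: each time, from left to right as drawn, a 4 pi electrocyclic ring closure of a pentadienyl cation.

The bromo member and the tert-butyl member share one skeleton: on the left-hand side an open chain of five carbons, running C1, C7, an unlabelled central carbon, C3 and C2, with the positive charge drawn on the central carbon and a double bond at either end of the chain. On the right-hand side stands a five-membered carbon ring. C1-C2 forms and closes that ring. C1-C7 drops to a single bond, and C3-C2 drops to a single bond. The right-hand side has a new double bond between the central carbon and C3, and its positive charge is drawn on C7. The one group that is changed is the bromine atom of the bromo member, which is the tert-butyl group of the tert-butyl member. On each side it is bonded to the central carbon, itself an atom with a changed bond, next to C3 and C7 and further off from C1 and C2.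

What is compared throughout is the reaction energy at B3LYP-D3(BJ)/def2-SVP in the gas phase; which member has the lower, that is the more negative, reaction energy is said only for differences above 1.0 kcal/mol; the four numbers rest on the structures optimised at B3LYP-D3(BJ)/def2-SVP, on which the harmonic frequencies are computed at the same level; a reaction energy is, for both members, the difference between the reactant and the product, each at its lowest located minimum, left-hand side subtracted from right-hand side; free energy is meant at 298.15 K, with each molecule as an ideal gas at 1 atm.

In electronic energy, -11.5 kcal/mol is computed as the reaction energy of the bromo member, -19.5 kcal/mol as that of the tert-butyl member; the two differ by 8.0 kcal/mol, with the tert-butyl member the lower.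

The bromo member's reaction energy in free energy amounts to -10.3 kcal/mol, the tert-butyl member's to -18.4 kcal/mol; the difference comes to 8.1 kcal/mol, and the lower value belongs to the tert-butyl member.

The difference, the tert-butyl member's reaction energy less the bromo member's, is what a formal exchange would cost or give: the tert-butyl member's reaction forwards together with the bromo member's backwards.

Between electronic energy and free energy the shifts in reaction energy are +1.2 kcal/mol for the bromo member, +1.1 kcal/mol for the tert-butyl member: the difference goes from -8.0 kcal/mol to -8.1 kcal/mol, a change of 0.1 kcal/mol.

From 33 reactions of this class 46 pairs were formed and counted: a reaction energy shifts by 1.1 kcal/mol in the median, a difference by 0.5 kcal/mol (sizes only); eight in ten differences change by 1.1 kcal/mol at most; a lower member is named in electronic energy in 44 pairs; in free energy that member stays lower in 43, gives way in none, and the call is too close in 1; this pair is one of the pairs counted for the class.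

On a further pair from this class, no correction is applied: the difference in electronic energy is taken over in free energy, and eight times out of ten that misses by 1.1 kcal/mol or less; the ranking is kept in 43 of 44 ranked pairs; one reaction energy alone shifts by 1.1 kcal/mol in the median, at least double the 0.5 kcal/mol of a difference; the 1.1 kcal/mol reflects how the differences scatter, not how accurate the harmonic treatment is.

This pair's own difference changes by 0.1 kcal/mol between the two settings, within the rule's 1.1 kcal/mol; the ranking is the same both times: the tert-butyl member lies lower in electronic energy and in free energy.

How often such an estimate holds was counted on some computed cases of the class; for further cases it may hold less often.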